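We put the step on the board: `Fc1ccc([N:6]=[N+:5]=[N-:1])cc1.FC(F)(F)C[C:2]#[CH:4]>>Fc1ccc(-[n:6]2[n:5][n:1][c:2](CC(F)(F)F)[cH:4]2)cc1`. On the left, N6 carries a benzene ring with a fluorine opposite the point of attachment, N5 stands in the middle of the nitrogen chain with a formal plus charge, and N1 ends that chain with a formal minus charge. In the other molecule a triple bond joins C2 and C4; C2 carries a methylene group that leads on to the trifluoromethyl group, and C4 carries a hydrogen. Partner A is `[N-:1]=[N+:5]=[N:6]c1ccc(F)cc1`, which bears N1, N5 and N6, and partner B is `[CH:4]#[C:2]CC(F)(F)F`, which bears C2 and C4.

The step drawn here, read from left to right, is a 1,3-dipolar cycloaddition of an azide to an alkyne.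

Reading across the arrow, two bonds form, N6-C4 and N1-C2. The product is a five-membered ring of three nitrogens and two carbons. In it, the side chain stands on C2, next to N1, and the hydrogen stands on C4, next to N6.

Now the open questions. How long are the two new bonds at the transition state, and does either have a head start? The optimised transition state has 2.19 Å for N6-C4 and 2.17 Å for N1-C2 at the transition state. Across the arrow we find N6-C4 measuring 1.36 Å at the product end of the path and N1-C2 measuring 1.36 Å.

Lengths alone give us no common scale, so we bring in a second measure: the charges are IAO charges and the bond orders are of Wiberg's kind, in the IAO basis, at B3LYP-D3(BJ)/def2-SVP. On that measure we read N6-C4 with a bond order of 0.27 at the transition state and N1-C2 with a bond order of 0.29. At the transition state, N1-C2 and N6-C4 are about equally far along. On average the two forming bonds stand at 22% of their change in bond order at the transition state, and the transition state is early. Along the path the bonds change in one stage.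

What is left of the bonding in the two reacting units? The same structure has N5-N1 with a bond order of 2.12 at the transition state and C4-C2 with a bond order of 2.54.

Does either partner hand electrons to the other on the way up? The calculation places a net charge of -0.01 e on partner A at the transition state and a net charge of 0.01 e on partner B at the transition state.

We turn to energies: what follows is free energy (low modes after Grimme, 1 M) at ωB97X-D/def2-TZVP on geometries from B3LYP-D3(BJ)/def2-SVP in the gas phase, with each barrier counted from the complex of the two partners, wherever nothing else is named. Which pair of frontier orbitals do we look at? The gap from the HOMO of partner A to the LUMO of partner B at B3LYP-D3(BJ)/def2-SVP, 6.9 eV, and the gap from the HOMO of partner B to the LUMO of partner A at B3LYP-D3(BJ)/def2-SVP, 6.7 eV, are about the same.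

What does it cost to bend each partner into shape? The electronic distortion energy of partner B at B3LYP-D3(BJ)/def2-SVP in the gas phase, 7.6 kcal/mol, is smaller than that of partner A, 18.6 kcal/mol. Now the interaction between the bent partners comes onto the board: the 18.6 kcal/mol of electronic energy to distort partner A, the 7.6 kcal/mol of electronic energy to distort partner B and the electronic interaction energy of -12.6 kcal/mol between them add up to the barrier of 13.6 kcal/mol in electronic energy above the separated molecules at B3LYP-D3(BJ)/def2-SVP in the gas phase.

How high is the climb from the complex? The computed answer is a barrier that comes to 25.7 kcal/mol above the complex of the two partners, in free energy (low modes after Grimme, 1 M) at ωB97X-D/def2-TZVP//B3LYP-D3(BJ)/def2-SVP in the gas phase.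

And where does the step end? The path closes with a reaction energy that comes to -62.7 kcal/mol between the minima at the two ends of the path, in free energy (low modes after Grimme, 1 M) at ωB97X-D/def2-TZVP//B3LYP-D3(BJ)/def2-SVP in the gas phase.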